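Which bonds must be made and broken in the step `C/[N:7]=[N+:3](\C)[N-:6]C(=O)C(F)(F)F.C/[CH:4]=[CH:1]/OC(F)(F)F>>C[N:7]1[N:3](C)[N:6](C(=O)C(F)(F)F)[C@H:1](OC(F)(F)F)[C@H:4]1C`, what sits at the reacting atoms, and what barrier does the calculation give for it?

The step drawn here, read from left to right, is a 1,3-dipolar cycloaddition of an azimine to an alkene.

The bonds to be made are N7-C4 and N6-C1, and each of them is a new bond between the two molecules. No connection between atoms is lost in the drawing. N7-N3 drops to a single bond, and C4-C1 drops to a single bond.

One molecule, `C/[N:7]=[N+:3](\C)[N-:6]C(=O)C(F)(F)F`, is an open chain of three nitrogen atoms. N7 stands at one end of the chain, bears a methyl group and is doubly bonded to N3. N3, the middle atom, bears a methyl group of its own and a formal positive charge. N6, at the other end, bears a formal negative charge and a trifluoroacetyl group, attached through its carbonyl carbon.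

The other molecule, `C/[CH:4]=[CH:1]/OC(F)(F)F`, is an alkene in which each carbon of the double bond has one hydrogen. C4 carries a methyl group and C1 carries a trifluoromethoxy group, attached through its oxygen, and these two groups stand trans across the double bond.

The product `C[N:7]1[N:3](C)[N:6](C(=O)C(F)(F)F)[C@H:1](OC(F)(F)F)[C@H:4]1C` has no formal charges. It is a ring of five atoms, three nitrogens and two carbons, with stereocentres at C1 and C4. The transition state of this step is exo, with the methyl group on C4 as the reference group.

The zero of every barrier is the separated molecules; the barriers told here are electronic energies, all at B3LYP-D3(BJ)/def2-SVP; nothing was optimised in a solvent model: the gas-phase geometries are kept, and the energy in such a model is computed on them as they are.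

This step's barrier stands at 7.1 kcal/mol in a conductor-like polarizable continuum model of acetonitrile and at 6.2 kcal/mol in the SMD (solvation model based on density) continuum model of acetonitrile; the shift with the change of model is -0.9 kcal/mol.

Across the 224 steps counted in this class, a median shift of -0.7 kcal/mol is found, and a span of -1.2 kcal/mol to -0.3 kcal/mol for eight of ten; this step belongs to those counted and lies within that span.

Turning to a further step of this class, its barrier in the conductor-like model of acetonitrile less 0.7 kcal/mol stands for the one in the SMD model of acetonitrile; the margin on that is 0.5 kcal/mol (so far does the span reach from its median); the margin tells how well the one model's barrier can stand in for the other's, nothing on either model's accuracy; at 0.5 kcal/mol the margin is over half of the median's 0.7 kcal/mol: the rule says which way the barrier shifts rather than how far.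

Carried out on this step, the rule gives 7.1 kcal/mol less 0.7 kcal/mol, that is 6.4 kcal/mol, while the SMD model of acetonitrile gives 6.2 kcal/mol; the two lie 0.2 kcal/mol apart, inside the margin; without the 0.7 kcal/mol of the rule the gap is 0.9 kcal/mol. On the same geometries the more reliable ωB97M-V/def2-TZVP puts this step's gas-phase barrier 8.1 kcal/mol higher than B3LYP-D3(BJ)/def2-SVP does.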